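Question: for the rearrangement `C[S@@+:7]([CH2:2][CH:4]=[CH2:3])[CH-:5]C#N>>C[S:7][C@H:5](C#N)[CH2:3][CH:4]=[CH2:2]`, follow the path from reactant to product and say where the transition state lies, how high the barrier is, and in which order the bonds change.

Answer. Start at the reactant end, with every bond still as drawn in `C[S@@+:7]([CH2:2][CH:4]=[CH2:3])[CH-:5]C#N`. The sulfur S7 carries a formal positive charge and three carbon substituents: a methyl group, the allyl chain through C2, and the carbon C5. C5 carries the formal negative charge, one hydrogen and the cyano group. The allyl chain runs from S7 to C2, then to C4, then to the terminal methylene C3, with the double bond drawn between C4 and C3. In the product `C[S:7][C@H:5](C#N)[CH2:3][CH:4]=[CH2:2]` the sulfur is neutral and holds only the methyl group and C5, while C5 is now attached to C3.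

Reading the two structures against each other gives the list of changes. C3-C5 forms. C2-S7 breaks. C4-C2 rises to a double bond, and C3-C4 drops to a single bond. The atoms S7, C2, C4, C3 and C5 make up the ring of five atoms in which all of this takes place.

Three things are open. Where on the path does the transition state stand? How high is the barrier? Do C3-C5 and C2-S7 change at once or one after the other?

Two conventions are needed for the walk along the path. On the bonds, by bond order is meant the Wiberg bond order in the IAO basis, by charge the IAO charge. On the energies, unless something else is named, an energy here is an electronic energy at B3LYP-D3(BJ)/def2-SVP in the gas phase, and a barrier is counted from the minimum at the reactant end of the path.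

The place to look on the way up is the pair of distances that close the ring on either side of the allyl chain, from C5 to C3 and from S7 to C2. The calculation gives the following state of the molecule: 26% into the stretch of the path in which the bonds change, the electronic energy at B3LYP-D3(BJ)/def2-SVP in the gas phase stands at 3.9 kcal/mol above the minimum at the reactant end of the path; C3-C5 is 2.94 Å long (bond order 0.09), C2-S7 is 2.13 Å long (0.58).

Where does the top of the path come? According to the calculation, the transition state comes at 44% of the stretch of the path in which the bonds change. The climb to it comes out as a barrier of 5.7 kcal/mol in electronic energy above the minimum at the reactant end of the path at B3LYP-D3(BJ)/def2-SVP in the gas phase. On the same geometries the calculation also gives a barrier of 14.7 kcal/mol in electronic energy above the minimum at the reactant end of the path at ωB97M-V/def2-TZVP//B3LYP-D3(BJ)/def2-SVP in the gas phase.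

Beyond the top, the same two distances are the ones to watch again, now close to the product end, where C5 is to be held by C3 and the sulfur is to be left with two carbon neighbours. There, 99% into the stretch of the path in which the bonds change, the electronic energy at B3LYP-D3(BJ)/def2-SVP in the gas phase stands at -23.3 kcal/mol above the minimum at the reactant end of the path; C3-C5 is 1.64 Å long (bond order 0.91), C2-S7 is 2.85 Å long (0.04).

The question of the sequence remains, and the calculation settles it: along the path C2-S7 changes before C3-C5.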